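`COC(=O)C[N+:8](=[CH2:2])[O-:7].O=C1OC[CH:4]=[CH:3]1>>COC(=O)C[N:8]1[CH2:2][C@@H:4]2COC(=O)[C@@H:3]2[O:7]1`

`c1ccc([N+:8](=[CH2:2])[O-:7])cc1.O=C1OC[CH:4]=[CH:3]1>>O=C1OC[C@@H:4]2[CH2:2][N:8](c3ccccc3)[O:7][C@H:3]12`

Taken from left to right as drawn, the one reaction is a 1,3-dipolar cycloaddition of a nitrone to an alkene and so is the other.

The single change between the two structures is the group on N8: a (methoxycarbonyl)methyl group in the (methoxycarbonyl)methyl member, a phenyl group in the phenyl member. The left-hand side of each reaction holds two separate molecules. One is the nitrone, in which N8 carries a positive formal charge and is joined by a double bond to the methylene carbon C2 and by a single bond to O7, which carries a negative formal charge. The other, identical in the two members, is a five-membered lactone ring with a double bond between C4 and C3; C3 is joined to the carbonyl carbon of the ring, C4 to its methylene carbon. The right-hand side of each reaction holds one neutral molecule with two fused five-membered rings. The new ring runs through N8, C2, C4, C3 and O7 and shares the C4-C3 bond with the lactone ring. Two bonds form, C2-C4 and O7-C3. C2-N8 drops to a single bond, C4-C3 drops to a single bond, and the formal charges on N8 and O7 are gone. On both sides the changed group stands on N8, an atom whose bonds change and which is next to both C2 and O7. In the phenyl member a ring carbon is the atom bonded to N8. In the (methoxycarbonyl)methyl member a methylene carbon is the atom bonded to N8, and the ester group on that carbon stands further off.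

Only the medium changes; the reaction energies stay electronic and at B3LYP-D3(BJ)/def2-SVP; which member has the lower, that is the more negative, reaction energy is said only for differences above 1.0 kcal/mol; the four numbers rest on the structures optimised in the gas phase; one definition serves both members: right-hand side less left-hand side, taken between the separate, relaxed molecules of the two sides.

In the gas phase the reaction energy of the (methoxycarbonyl)methyl member is -28.1 kcal/mol and that of the phenyl member -31.8 kcal/mol: a difference of 3.7 kcal/mol, and the phenyl member lies lower.

For the reaction energy in a conductor-like polarizable continuum model of acetonitrile the calculation returns -22.8 kcal/mol for the (methoxycarbonyl)methyl member and -28.5 kcal/mol for the phenyl member; the phenyl member's reaction energy is the lower of the two, by 5.7 kcal/mol.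

The difference, the phenyl member's reaction energy less the (methoxycarbonyl)methyl member's, is itself a reaction energy: that of a formal exchange, the phenyl member's reaction run forwards and the (methoxycarbonyl)methyl member's run backwards.

Putting the conductor-like model of acetonitrile in place of the gas phase shifts the (methoxycarbonyl)methyl member's reaction energy by +5.3 kcal/mol and the phenyl member's by +3.3 kcal/mol: the difference goes from -3.7 kcal/mol to -5.7 kcal/mol, a change of 2.0 kcal/mol.

The count for this class covers 286 pairs built from 353 reactions: a pair's difference changes by a median of 0.7 kcal/mol, against 3.9 kcal/mol for a reaction energy alone, both as sizes; in eight pairs out of ten the change is 1.4 kcal/mol or less; for the 195 pairs that can be ranked in the gas phase, the ranking in the conductor-like model of acetonitrile is the same in 161, reversed in none and too close to call in 34; that count includes this pair.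

On a further pair from this class, estimate the difference in the conductor-like model of acetonitrile by the one in the gas phase; eight times out of ten the two lie within 1.4 kcal/mol; in 161 of the 195 ranked pairs the lower member stays the same; one reaction energy alone shifts by 3.9 kcal/mol in the median, at least double the 0.7 kcal/mol of a difference; agreement between the two settings is counted; the accuracy of the continuum model is a separate matter.

For this pair the rule is off by 2.0 kcal/mol, a miss outside the 1.4 kcal/mol that covers eight pairs in ten; in the gas phase as in the conductor-like model of acetonitrile, the lower reaction energy belongs to the phenyl member.

How often such an estimate holds was counted on some computed cases of the class; for further cases it may hold less often.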